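`C[C:1]1(C)[NH:8][C:5](=O)[C@@H:3]1O`

Student: If the small ring of this molecule is taken apart and the two fragments are joined the other way round, what changes in each step, and how high do the saddle points lie?

Tutor: In step 1 C3-C5 and C1-N8 break. Let us see what that leaves behind, one picture at a time. The reactant is `CC1(C)NC(=O)[C@@H]1O`, and with labels it reads `C[C:1]1(C)[NH:8][C:5](=[O:7])[C@@H:3]1O`. It has one ring, and that ring has four members. Going round it you meet C1, which bears the two methyl groups. Next is the nitrogen N8 with its hydrogen, and then the carbonyl carbon C5 with O7 double-bonded to it. Then comes C3, which bears the hydroxyl group and one hydrogen and is bonded back to C1. The two bonds that break lie opposite each other in the ring. With both gone the ring is divided into two fragments: C1 stays with C3, and N8 stays with C5. C1-C3 rises to a double bond. N8-C5 rises to a double bond as well. The product side is therefore two molecules. One is `C[C:1](C)=[CH:3]O`, an alkene in which C1 carries its two methyl groups and C3 the hydroxyl group. The other is `[NH:8]=[C:5]=[O:7]`, a chain of three heavy atoms with C5 in the middle, double-bonded to N8 on one side and to O7 on the other. In the reactant C3 is drawn with a stereo mark. In the alkene it has three neighbours, and the mark is gone from the drawing.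

How high is the saddle point between these two pictures? A barrier counts from the side before its step, each molecule optimised on its own; all energies are electronic energies, without zero-point or thermal corrections, at B3LYP-D3/TZVP in the gas phase. Bond orders and charges are ours, at B3LYP-D3(BJ)/def2-SVP on the RGD1 data set's geometries; the energies, at B3LYP-D3/TZVP, are the set's own; it tied each saddle point to its reaction by a trained classifier and reports no path followed from any of them at a DFT level. That leaves a question open: does each saddle point belong to the two sides drawn for it? For the ring opening the computed result is a barrier of 41.8 kcal/mol for step 1.

What does that saddle point look like? The reacting atoms form a ring of four atoms there. Its geometry has lengths of 1.65 Å for C3-C5 and 2.37 Å for C1-N8 at the saddle point of step 1. How far has each bond changed? A word on the measure: the bond orders are of Wiberg's kind, in the IAO basis and the charges are IAO charges, at B3LYP-D3(BJ)/def2-SVP on the data set's geometries. The two breaking bonds show a bond order of 0.71 for C3-C5 at the saddle point of step 1 and a bond order of 0.24 for C1-N8. The other two ring bonds show a bond order of 1.13 for C1-C3 and a bond order of 1.44 for N8-C5.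

For the two sides set against each other the calculation finds a reaction energy of 5.0 kcal/mol for step 1. Standing at the two fragments, which way has the lower saddle point? From the products of step 1 the way back is lower than the way on: 36.7 kcal/mol back over step 1's saddle point, 46.0 kcal/mol on over step 2's.

Which of several like atoms carries a label into the next step is our convention, no finding; otherwise an atom keeps its label throughout.

In step 2 C3-C5 and C1-O7 form. The reactants are the two molecules just drawn, `C[C:1](C)=[CH:3]O` and `[NH:8]=[C:5]=[O:7]`. The three-atom chain has two double bonds at C5, one to N8 and one to O7. In this step the one that takes part is C5-O7, which drops to a single bond. C1-C3 drops to a single bond too. C5 is joined to C3, the carbon with the hydroxyl group, and O7 is joined to C1, the carbon with the two methyl groups. The product is `[H]/N=C1/OC(C)(C)[C@@H]1O`, and with labels it reads `[H]/[N:8]=[C:5]1/[O:7][C:1](C)(C)[C@@H:3]1O`. It has one ring of four members. Round it stand C1, O7, C5 and C3. N8 is outside the ring, double-bonded to C5, and bears its hydrogen. The drawing marks on which side of that double bond the hydrogen stands. C3 has four different neighbours in this product and is drawn with a stereo mark.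

The climb for this ring closure comes out as a barrier of 46.0 kcal/mol for step 2. Here too the reacting atoms form a ring of four atoms. The optimised structure has lengths of 1.71 Å for C3-C5 and 2.27 Å for C1-O7 at the saddle point of step 2. The two forming bonds show a bond order of 0.66 for C3-C5 and a bond order of 0.15 for C1-O7. The other two bonds of that ring show a bond order of 1.15 for C1-C3 and a bond order of 1.47 for C5-O7. Between the two sides of this step lies a reaction energy of 10.7 kcal/mol for step 2, and the way back has a reverse barrier of 35.3 kcal/mol for step 2.

What has changed, by the labels, over both steps? From the first structure to the last, by the labels: C1-O7 is there at the end and was not at the start; C1-N8 was there at the start and is not at the end; C3-C5 breaks and forms again on the way.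

Now the two steps laid end to end. Each step is an entry of its own in the data set; we have joined them: one entry's product side is the next entry's reactant side, and its energies in the two entries agree within 0.05 kcal/mol. Whether a molecule would take this road, the numbers do not say. How is a height on this road made from the numbers of one step? The products of step 1 lie 5.0 kcal/mol above the starting molecule; step 2's barrier is 46.0 kcal/mol; so its saddle point lies 51.0 kcal/mol above the starting molecule. Where is the top? The highest point of this chain is the saddle point of step 2, 51.0 kcal/mol above the starting molecule. Can one step be singled out? The largest barrier is step 2's, 46.0 kcal/mol; the largest rise, 51.0 kcal/mol, runs from the starting molecule to step 2's saddle point; both end at that saddle point: judged by electronic energy, no step of this chain is called the slowest. And where does the road stop? This chain ends 15.7 kcal/mol above the starting molecule.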